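Let us put the step on the board: `O=C(C(F)(F)F)[C:3]#[N+:8][S-:2].c1coc([C:4]#[N:1])n1>>O=C(C(F)(F)F)[c:3]1[n:8][s:2][c:4](-c2ncco2)[n:1]1`. Two bonds have to form, C3-N1 and S2-C4, and none breaks as drawn. C3-N8 and N1-C4 are triple bonds on the left, and on the right each of them is a bond of the new ring.

Look at the left-hand partners. In the first one, C3 carries a carbonyl group, and that carbonyl carbon carries the trifluoromethyl group. N8 bears the formal positive charge and S2, at the end of the chain, the formal negative one. In the second partner, the cyano carbon C4 hangs on a five-membered ring that holds one oxygen and one nitrogen. So C3 joins N1, S2 joins C4, and the atoms close up in the order C3, N8, S2, C4, N1. The product has a new five-membered ring with one sulfur and two nitrogens in it.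

As drawn, from left to right, this step is a 1,3-dipolar cycloaddition of a nitrile sulfide to a nitrile.

Now our questions. When we say "the barrier" of this saddle point, which number do we mean? How far does that number move when the structures stay put and the energy is evaluated differently? And where does the path end?

We need a convention to start with: unless something else is named, an energy here is an electronic energy at ωB97M-V/def2-TZVP on geometries from B3LYP-D3(BJ)/def2-SVP in the gas phase, and a barrier is counted from the separated molecules. On that footing, the saddle point stands at a 5.6 kcal/mol barrier in electronic energy above the separated molecules at ωB97M-V/def2-TZVP//B3LYP-D3(BJ)/def2-SVP in the gas phase.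

Next we freeze the structures and change only the method of evaluating the energy. Keeping the structures of the saddle point and of the minima on both sides as B3LYP-D3(BJ)/def2-SVP gave them, the barrier in electronic energy above the separated molecules in the gas phase is 2.6 kcal/mol at B3LYP-D3(BJ)/def2-SVP, 2.6 kcal/mol at B3LYP-D3(BJ)/6-31G(d), 5.4 kcal/mol at B3LYP-D3(BJ)/def2-TZVP, 7.4 kcal/mol at M06-2X/def2-TZVP and 5.6 kcal/mol at ωB97M-V/def2-TZVP.

We can read that row as shifts, taking its opening entry as our reference. For the next entry, set against B3LYP-D3(BJ)/def2-SVP, B3LYP-D3(BJ)/6-31G(d)//B3LYP-D3(BJ)/def2-SVP moves the barrier, counted from the separated molecules, by 0.0 kcal/mol, which counts as about the same, both in electronic energy in the gas phase. One entry along, set against B3LYP-D3(BJ)/def2-SVP, B3LYP-D3(BJ)/def2-TZVP//B3LYP-D3(BJ)/def2-SVP raises the barrier, counted from the separated molecules, by 2.8 kcal/mol, both in electronic energy in the gas phase. And for the entry after that, set against B3LYP-D3(BJ)/def2-SVP, M06-2X/def2-TZVP//B3LYP-D3(BJ)/def2-SVP raises the barrier, counted from the separated molecules, by 4.8 kcal/mol, both in electronic energy in the gas phase.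

That leaves the far side of the saddle point, where the new ring is closed. The calculation gives a reaction energy in electronic energy between the minima at the two ends of the path at B3LYP-D3(BJ)/def2-SVP in the gas phase that comes to -50.9 kcal/mol. We also have a reaction energy in electronic energy between the minima at the two ends of the path at ωB97M-V/def2-TZVP//B3LYP-D3(BJ)/def2-SVP in the gas phase that comes to -61.0 kcal/mol.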